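Do the two new bonds close across this carbonyl group in one move, and at what price? I start from the drawing: `CC1(C)CC(=O)[N-:8][N+:4]1=[CH2:5].C1C[C:3](=[O:9])C1>>CC1(C)CC(=O)[N:8]2[N:4]1[CH2:5][O:9][C:3]21CCC1`. As drawn, from left to right, this step is a 1,3-dipolar cycloaddition of an azomethine imine to a carbonyl group. Partner A is `[CH2:5]=[N+:4]1[N-:8]C(=O)CC1(C)C`, which bears N4, C5 and N8, and partner B is `[O:9]=[C:3]1CCC1`, which bears C3 and O9.

In partner A, N4 carries the positive charge and is double-bonded to C5, a methylene end. N8 carries the negative charge and stands beside a ring carbonyl group. N4 also bears the ring carbon with two methyl groups. In partner B, C3 is double-bonded to O9, inside a four-membered ring. Two bonds have to form: C5-O9 and N8-C3. C5-N4 drops to a single bond. O9-C3 drops to a single bond. The new ring in the product runs through N4, C5, O9, C3 and N8.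

Is there an intermediate on the way? The path runs in one stage. How long are the new bonds at the top of the path? The optimised structure has 1.93 Å for C5-O9 and 1.96 Å for N8-C3 at the transition state. The closed ring has C5-O9 at 1.42 Å at the product end of the path and N8-C3 at 1.47 Å.

How far has each bond travelled? By bond order is meant the Wiberg bond order in the IAO basis, by charge the IAO charge, at B3LYP-D3(BJ)/def2-SVP. C5-O9 has covered 42% of the way to its product bond order at the transition state, and N8-C3 has covered 49% of the way to its product bond order. The bond order of N8-C3 at the transition state, 0.46, is larger than that of C5-O9, 0.40. The two drawn double bonds show a bond order of 1.42 for C5-N4 at the transition state and a bond order of 1.40 for O9-C3. Where does that leave the saddle point? On average the two forming bonds stand at 45% of their change in bond order, and the saddle point is central.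

Does charge pass between the partners? Partner A has given up 0.13 e of charge at the transition state, and partner B has taken up 0.13 e of charge at the transition state.

Now the price. The setting, unless another is named: electronic energy, ωB97M-V/def2-TZVP//B3LYP-D3(BJ)/def2-SVP, the gas phase, with a barrier measured from the complex of the two partners. The climb comes out as a barrier that comes to 16.7 kcal/mol in electronic energy above the complex of the two partners at ωB97M-V/def2-TZVP//B3LYP-D3(BJ)/def2-SVP in the gas phase. The step closes with a reaction energy of -13.7 kcal/mol in electronic energy between the minima at the two ends of the path at ωB97M-V/def2-TZVP//B3LYP-D3(BJ)/def2-SVP in the gas phase.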